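`FC(F)(F)/[C:9]([CH:1]=[CH2:3])=[CH:5]\CCC/[CH:2]=[CH:7]/F`

A: Start with what sits on the reacting carbons. C3 is a bare methylene end, C1 carries one hydrogen, and C9 next to it bears the trifluoromethyl group. C5 carries a chain of three methylene carbons that runs to C2.

B: And at the far end of that chain?

A: C2 is double-bonded to C7, and the fluorine stands on C7. The step as drawn is `FC(F)(F)/[C:9]([CH:1]=[CH2:3])=[CH:5]\CCC/[CH:2]=[CH:7]/F>>FC(F)(F)[C:9]1=[CH:1][CH2:3][C@H:7](F)[C@H:2]2CCC[C@H:5]12`.

B: What kind of step is it?

A: The step drawn here, read from left to right, is an intramolecular Diels-Alder reaction.

B: Which bonds change?

A: Two bonds form, C3-C7 and C5-C2. C1-C9 rises to a double bond, while C3-C1, C9-C5 and C7-C2 each drops to a single bond. The shape of the transition state here is trans.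

B: What would one expect from the structures alone?

A: The forecaster reasoned that the trifluoromethyl group would pull density out of the diene. It reasoned that the fluorine on C7 would push density toward C2. The short tether should also hold C5 and C2 near each other. The forecaster concluded that C5-C2 would change earlier than C3-C7. Both bonds should still form in one stage. The forecaster argued that the fluoroalkene would be a poor dienophile. The tether and the trans fusion should add to the barrier. The forecaster expected a central transition state.

B: Then let us walk the path. What do we watch?

A: Watch C3-C7 and C5-C2. Bond orders are Wiberg bond orders in the IAO basis. What follows is electronic energy at B3LYP-D3(BJ)/def2-SVP in the gas phase, with each barrier counted from the minimum at the reactant end of the path, wherever nothing else is named. 24% of the way along the stretch of the path in which the bonds change, the electronic energy at B3LYP-D3(BJ)/def2-SVP in the gas phase lies 18.3 kcal/mol above the minimum at the reactant end of the path; C3-C7 measures 2.49 Å (bond order 0.14), C5-C2 measures 2.37 Å (0.16).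

B: Where does the transition state lie?

A: The transition state is reached at 42% of the stretch of the path in which the bonds change. The blind forecast that the transition state would be central does not hold: early or late is judged here by the bond orders: on average the two forming bonds have come 34% of their way at the transition state (early under 40%, late over 60%), which makes it early; the place on the way, in per cent of the stretch, is a second measure.

B: How high is the barrier?

A: The calculation gives a barrier that comes to 24.9 kcal/mol in electronic energy above the minimum at the reactant end of the path at ωB97M-V/def2-TZVP//B3LYP-D3(BJ)/def2-SVP in the gas phase. Beside it stands a barrier that comes to 21.6 kcal/mol in electronic energy above the minimum at the reactant end of the path at B3LYP-D3(BJ)/def2-SVP in the gas phase. The blind forecast of 31.0 kcal/mol for the barrier in electronic energy above the minimum at the reactant end of the path at B3LYP-D3(BJ)/def2-SVP in the gas phase was 9.4 kcal/mol too high.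

B: Do C5-C2 and C3-C7 change together or one after the other?

A: The blind forecast that C5-C2 would change before C3-C7 along the path does not hold: along the path C5-C2 and C3-C7 change together. C5-C2 reaches half of its change at 52% of the stretch of the path in which the bonds change, and C3-C7 reaches half of its change at 53% of that stretch. The blind forecast that the path would run in one stage holds: along the path the bonds change in one stage.

B: Where do C3-C7 and C5-C2 stand further on?

A: 96% of the way along the stretch of the path in which the bonds change, the electronic energy at B3LYP-D3(BJ)/def2-SVP in the gas phase lies 21.8 kcal/mol below the minimum at the reactant end of the path; C3-C7 measures 1.69 Å (bond order 0.93), C5-C2 measures 1.66 Å (0.91). The path goes on beyond the point at 96% of that stretch: the energy there is still 18.5 kcal/mol above the minimum at the product end of the path. The step has a reaction energy that comes to -40.3 kcal/mol in electronic energy between the minima at the two ends of the path at B3LYP-D3(BJ)/def2-SVP in the gas phase.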